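Look at the groups on the reacting atoms in `CCOc1cccc([C:3]#[N+:6][S-:2])c1.Cl[C:9]#[CH:4]>>CCOc1cccc(-[c:3]2[n:6][s:2][cH:4][c:9]2Cl)c1`. On the left, C3 carries a benzene ring, and that ring bears an ethoxy group meta to C3. What sits at the other end of the reacting chain? S2 bears no group at all, only a formal negative charge, and N6 between them bears a formal positive charge. On the alkyne, C9 carries chlorine and C4 carries hydrogen.

The step drawn here, read from left to right, is a 1,3-dipolar cycloaddition of a nitrile sulfide to an alkyne.

What are you looking at on each side, then? The left holds two molecules: an aryl nitrile sulfide, with C3-N6 drawn as a triple bond, and chloroacetylene, with C9-C4 drawn as a triple bond. The right holds one neutral molecule, an isothiazole with an ethoxyphenyl group and a chlorine on its ring, and the formal charges of the left side are absent from it. Which bonds are new? C3-C9 forms, joining the aryl-bearing carbon to the chlorine-bearing carbon, and S2-C4 forms, joining sulfur to the hydrogen-bearing carbon. Which bonds are gone? As drawn, the step removes no atom from its partner, and the two triple bonds, C3-N6 and C9-C4, stand as ring bonds on the right. How is the new ring built? It has five members, and going round it you meet S2, C4, C9, C3 and N6, with N6 closing back onto S2.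

Electronic energies in the gas phase are used throughout; both levels are run on one set of geometries, from B3LYP-D3(BJ)/def2-SVP; by reaction energy is meant the difference between the separate, relaxed molecules of the two sides. At B3LYP-D3(BJ)/def2-SVP this step's reaction energy is -83.5 kcal/mol; at B3LYP-D3(BJ)/def2-TZVP it is -80.9 kcal/mol, a shift of +2.6 kcal/mol. In this class, with 396 steps counted, the shift has a median of +3.0 kcal/mol, eight of ten from +1.8 kcal/mol to +4.3 kcal/mol; this step, one of those counted, lies inside that span. With a further step of this class in hand, add 3.0 kcal/mol to its reaction energy at B3LYP-D3(BJ)/def2-SVP to estimate the one at B3LYP-D3(BJ)/def2-TZVP, usually to within 1.3 kcal/mol, as far as that span reaches from the median; such a margin covers the move from one level to the other and says nothing of the error left at the second. On this step: -83.5 kcal/mol plus 3.0 kcal/mol gives -80.5 kcal/mol; the value computed at B3LYP-D3(BJ)/def2-TZVP is -80.9 kcal/mol, a gap of 0.4 kcal/mol, inside the margin.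

How often such an estimate holds was counted on some computed cases of the class; for further cases it may hold less often.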